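`C=C[N:6]=[N+:5]=[N-:2].COC(=O)OC[C:9]#[CH:4]>>C=C[n:6]1[n:5][n:2][c:9](COC(=O)OC)[cH:4]1`

`C=C[N:6]=[N+:5]=[N-:2].FC(F)(F)OC[C:9]#[CH:4]>>C=C[n:6]1[n:5][n:2][c:9](COC(F)(F)F)[cH:4]1`

Taken from left to right as drawn, each of the two reactions is a 1,3-dipolar cycloaddition of an azide to an alkyne.

One change between the two structures: a methoxycarbonyloxy group in the methoxycarbonyloxy member, a trifluoromethoxy group in the trifluoromethoxy member. For both members, the left-hand side is two separate molecules. One is vinyl azide, with the nitrogen chain N6, N5, N2 and the vinyl group on N6. The other is a terminal alkyne, C4 triply bonded to C9, with the hydrogen on C4. The right-hand side is a single molecule, built on a five-membered ring of N6, N5, N2, C9 and C4. Two new bonds close that ring: N6-C4 forms, and N2-C9 forms. No bond between labelled atoms is gone. The triple bond C4-C9 becomes a ring bond, and N5-N2 goes from the azide chain into the ring. Now the position of the changed group. On the left-hand side it is attached through its oxygen to the methylene carbon next to C9, so it stands on no atom whose bonds change and is one atom removed from C9. On the right-hand side it has that same position, with C9 now a ring atom.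

What is compared throughout is the electronic reaction energy in the gas phase; the structures of reactants and products were optimised once, at B3LYP-D3(BJ)/def2-SVP, and both levels use them; for both members the reaction energy is taken between the separate, relaxed molecules of the two sides, right-hand side less left-hand side; lower means more negative or less positive, and a lower member is named only where the two differ by more than 1.0 kcal/mol.

At M06-2X/def2-TZVP, -72.7 kcal/mol is computed as the reaction energy of the methoxycarbonyloxy member, -71.5 kcal/mol as that of the trifluoromethoxy member: a difference of 1.2 kcal/mol, and the methoxycarbonyloxy member lies lower.

For the reaction energy at ωB97M-V/def2-TZVP the calculation returns -75.9 kcal/mol for the methoxycarbonyloxy member and -74.7 kcal/mol for the trifluoromethoxy member; the methoxycarbonyloxy member's reaction energy is the lower of the two, by 1.2 kcal/mol.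

On paper, the trifluoromethoxy member's reaction forwards and the methoxycarbonyloxy member's backwards add up to an exchange, whose energy is the trifluoromethoxy member's reaction energy less the methoxycarbonyloxy member's.

Between M06-2X/def2-TZVP and ωB97M-V/def2-TZVP the shifts in reaction energy are -3.2 kcal/mol for the methoxycarbonyloxy member, -3.2 kcal/mol for the trifluoromethoxy member: the difference stays at +1.2 kcal/mol, the same to the tenth.

Within the class (697 counted pairs from 504 reactions), this change of level shifts a reaction energy by 3.5 kcal/mol and the difference within a pair by 0.2 kcal/mol, median sizes; in eight pairs out of ten the difference changes by at most 0.4 kcal/mol; a lower member is named at M06-2X/def2-TZVP in 469 pairs; at ωB97M-V/def2-TZVP that member stays lower in 432, gives way in none, and the call is too close in 37; this pair was itself counted for the class.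

Looking ahead to the next pair of this class, carry the difference at M06-2X/def2-TZVP over unchanged; eight times out of ten the difference at ωB97M-V/def2-TZVP lies within 0.4 kcal/mol of that; in 432 of the 469 ranked pairs the lower member stays the same; a difference changes by 0.2 kcal/mol in the median, a reaction energy on its own shifts by 3.5 kcal/mol: at least twice as much; whether either level is right in itself, these counts do not say.

In this pair the difference is the same to the tenth at both settings, within the rule's 0.4 kcal/mol; the ranking is the same both times: the methoxycarbonyloxy member lies lower at M06-2X/def2-TZVP and at ωB97M-V/def2-TZVP.

How often such an estimate holds was counted on some computed cases of the class; for further cases it may hold less often.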